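The question: where on its path does the saddle point of the step `CN(C)C(=O)[N-:9]/[N+:2](C)=[N:6]/C.FC(F)(F)[C:3]#[CH:7]>>CN(C)C(=O)[N:9]1[N:2](C)[N:6](C)[C:3](C(F)(F)F)=[CH:7]1` lie, and where does that place the step among others of its class?

Two new bonds have to be made, N6-C3 and N9-C7, while N6-N2 drops to a single bond and C3-C7 drops to a double bond.

As drawn, from left to right, this step is a 1,3-dipolar cycloaddition of an azimine to an alkyne.

The azimine is an open chain of three nitrogen atoms, N9, N2 and N6. It is neutral overall and carries its formal charges inside that chain: N9 bears the negative charge and the central N2 the positive one. N2 is joined to N6 by a double bond and to N9 by a single bond. The two ends of the chain, N9 and N6, are the atoms that take up new bonds. N6 carries a methyl group. N9 carries a carbonyl carbon, and that carbon bears a doubly bonded oxygen and a dimethylamino group. The central N2 carries a methyl group of its own and takes up no new bond.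

In the alkyne, C3 and C7 are joined by a triple bond. C3 carries the trifluoromethyl group, so its three fluorine atoms stand on the carbon next to C3. C7 is the terminal carbon and carries one hydrogen.

As drawn, N6 bonds to C3, the carbon with the trifluoromethyl group, and N9 bonds to C7, the carbon with the hydrogen. The end of the chain with the methyl group thus meets the substituted alkyne carbon, and the end with the carbonyl group meets the terminal one.

None of the bonds of the two reactants breaks. N2-N9 is drawn as a single bond on both sides of the arrow.

The product is a neutral ring of five atoms, in the order N9, N2, N6, C3, C7, with three nitrogen atoms in a row and one carbon-carbon double bond. Each of the three ring nitrogens has three neighbours, and the drawing of the product holds no formal charge. Every group stays on the atom that carried it in the reactants.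

At the saddle point the reacting atoms N9, N2, N6, C3 and C7 form a ring of five atoms.

A bond's progress is the share made of its change in Wiberg bond order from end to end of the path; the energies, electronic, in the gas phase, at B3LYP-D3(BJ)/def2-SVP, count from the complex of the two partners. The step has a barrier of 11.7 kcal/mol and a reaction energy of -49.2 kcal/mol. The saddle point in numbers: N6-C3 2.24 Å (bond order 0.29) and N9-C7 2.04 Å (bond order 0.37). On the mean the two forming bonds have come 30% of their way at the saddle point; the 158 steps of its class computed alike show a median of 30%, eight of ten between 28% and 32%: this step lies inside that span. Of these steps the half with a reaction energy of -51.5 kcal/mol or under has its saddle points at a median of 29%, the other half at 30%: within a point of each other: in this class the two halves do not part; this step is of the less downhill half. From class to class: of the 87 classes computed alike, the third whose median reaction energies are the most downhill (-107.9 kcal/mol to -31.5 kcal/mol) has its classes' saddle points at a median of 27%, the middle third 39%, the third at the uphill end (-9.5 kcal/mol to +39.7 kcal/mol) 51%; this step's class, at -51.5 kcal/mol, is of the first third; for related steps textbooks know this direction, the more downhill the earlier the saddle point, as the Hammond postulate. In this step's class the bonds have come within 2 points of the class's median in eight of ten or more of the steps: so much to allow for on a next step of the class.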